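In the six-membered ring of `C[C:5]1(C)[CH:2]=[CH:6][C:3](c2cccc(Cl)c2)=[CH:8][S:1]1`, the sulfur atom S1 is bonded to C5 and C8. C5 is the saturated ring corner and carries two methyl groups. C3 carries a phenyl ring with a chlorine at its meta position, and a double bond joins C3 to C8. The other ring double bond joins C2 and C6, with C2 next to C5 and C6 next to C3. The step as drawn is `C[C:5]1(C)[CH:2]=[CH:6][C:3](c2cccc(Cl)c2)=[CH:8][S:1]1>>C[C:5](C)=[CH:2]/[CH:6]=[C:3](/c1cccc(Cl)c1)[CH:8]=[S:1]`.

The step drawn here, read from left to right, is a six-electron ring opening of a 2H-thiopyran, in which the bond from sulfur to the saturated ring carbon breaks, to an open-chain thiocarbonyl compound with a cis middle double bond. In the drawing, S1-C5 breaks. S1-C8 rises to a double bond, C5-C2 rises to a double bond, and C6-C3 rises to a double bond, while C2-C6 drops to a single bond and C3-C8 drops to a single bond.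

The forecaster reasoned that the cleavage of S1-C5 and the shift of the double bonds round the closed loop of six atoms would be concerted, in a single continuous stage with no intermediate. The forecaster reasoned that the two methyl groups on C5 would weaken the S1-C5 bond, and that the aryl group on C3 would extend the conjugation of the forming chain. Against this, the thiocarbonyl group should be a poor pi bond in place of the carbon-sulfur single bond, so the step should cost energy and the transition state should sit late. The forecaster pictured S1 and C5 as well apart at that point, and it pictured the new pi bonds as largely formed. The forecaster judged the barrier from these opposing effects.

What follows is electronic energy at B3LYP-D3(BJ)/def2-SVP in the gas phase, with each barrier counted from the minimum at the reactant end of the path, wherever nothing else is named. The charges are IAO charges and the bond orders are of Wiberg's kind, in the IAO basis. The bond to look at on the path is S1-C5. Once 3% of the stretch of the path in which the bonds change lies behind, the electronic energy at B3LYP-D3(BJ)/def2-SVP in the gas phase has come to 5.9 kcal/mol above the minimum at the reactant end of the path; S1-C5 measures 2.02 Å (bond order 0.88).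

Where does the transition state lie? 73% of the stretch of the path in which the bonds change lies before the transition state. The blind forecast that the transition state would be late holds: judged by how far the bond change has come at the transition state, 77% (under 40% early, over 60% late), the transition state is late; the per cent of the stretch says where it lies on the way, which is another measure.

How high does it stand? The calculation gives a barrier that comes to 31.9 kcal/mol above the minimum at the reactant end of the path, in electronic energy at ωB97M-V/def2-TZVP//B3LYP-D3(BJ)/def2-SVP in the gas phase. The path itself has a barrier that comes to 23.8 kcal/mol above the minimum at the reactant end of the path, in electronic energy at B3LYP-D3(BJ)/def2-SVP in the gas phase. The blind forecast of 29.0 kcal/mol for the barrier in electronic energy above the minimum at the reactant end of the path at B3LYP-D3(BJ)/def2-SVP in the gas phase turned out 5.2 kcal/mol too high.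

Now the shape of the path. The blind forecast that the path would run in one stage holds: the path has a single stage.

The bond to read is again S1-C5. Once 98% of the stretch of the path in which the bonds change lies behind, the electronic energy at B3LYP-D3(BJ)/def2-SVP in the gas phase has come to 22.7 kcal/mol above the minimum at the reactant end of the path; S1-C5 measures 2.90 Å (bond order 0.10). The point at 98% of that stretch is not the path's end: its energy stands 3.0 kcal/mol above the minimum at the product end of the path. The step carries a 19.7 kcal/mol reaction energy between the minima at the two ends of the path, in electronic energy at B3LYP-D3(BJ)/def2-SVP in the gas phase.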